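You have two bonds to make in `C[C:3]#[N+:7][CH2-:5].C[C:1]#[C:4]C>>C[C:3]1=[N:7][CH2:5][C:4](C)=[C:1]1C`: C3-C1 and C5-C4. Nothing in that drawing has to break outright, and you can check this by walking along the atoms yourself. The step drawn here, read from left to right, is a 1,3-dipolar cycloaddition of a nitrile ylide to an alkyne.

Start with the partner `C[C:3]#[N+:7][CH2-:5]`. What sits where? C3 carries a methyl group and is joined to N7, and N7 is joined to C5. C5 is a methylene end with the formal negative charge, and N7 holds the formal positive charge. So C3, N7 and C5 form a chain, and its two ends are the atoms that take up the new bonds.

Now take the partner `C[C:1]#[C:4]C`. C1 and C4 are joined by a triple bond, and each of them carries a methyl group.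

What does the drawing of the product add? In `C[C:3]1=[N:7][CH2:5][C:4](C)=[C:1]1C`, C3 is bonded to C1 and C5 is bonded to C4. C1-C4 and C3-N7 are drawn there as double bonds, and the formal charges are gone. Walk round the drawn product and you count a five-membered ring with one nitrogen in it. The three methyl groups stay on the carbons that held them.

That is all the drawing can tell you. The energies and the path have to come from the calculation. For everything that comes, the level is B3LYP-D3(BJ)/def2-SVP in the gas phase, the energies are given in electronic energy and a barrier is counted from the complex of the two partners, unless something else is named. The bond orders are of Wiberg's kind, in the IAO basis.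

How high is the climb to the transition state? The calculation gives a barrier of 14.9 kcal/mol in electronic energy above the complex of the two partners at B3LYP-D3(BJ)/def2-SVP in the gas phase. Beside it stands a barrier of 16.1 kcal/mol in electronic energy above the complex of the two partners at ωB97M-V/def2-TZVP//B3LYP-D3(BJ)/def2-SVP in the gas phase.

Where on the path does that transition state lie? The transition state lies at 27% of the stretch of the path in which the bonds change.

And how far have the two forming bonds come there? Early or late is judged here by the bond orders: on average the two forming bonds have come 19% of their way at the transition state (early under 40%, late over 60%), which makes it early; the place on the way, in per cent of the stretch, is a second measure. The path has a single stage.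

Now put your eye on C3 and C1, and on C5 and C4: 51% of the way along the stretch of the path in which the bonds change, the electronic energy at B3LYP-D3(BJ)/def2-SVP in the gas phase lies 4.3 kcal/mol above the complex of the two partners; C3-C1 measures 2.20 Å (bond order 0.51), C5-C4 measures 2.15 Å (0.55). Stay with those four atoms, C3, C1, C5 and C4: 98% of the way along that stretch, the energy lies at -65.3 kcal/mol; C3-C1 measures 1.67 Å (bond order 0.97), C5-C4 measures 1.56 Å (0.98).

From the point at 98% of that stretch the energy has 20.1 kcal/mol yet to fall to the minimum at the product end of the path. The step comes out with a reaction energy of -85.4 kcal/mol in electronic energy between the minima at the two ends of the path at B3LYP-D3(BJ)/def2-SVP in the gas phase.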